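`C/[CH:1]=[CH:5]/[CH:3]=[CH2:2].O=[N+]([O-])[CH:9]=[CH2:6]`

A methyl group sits on C1, one end of the four-carbon chain of penta-1,3-diene, and the other end, C2, is a methylene end; on nitroethene the nitro group sits on C9, and C6 is a methylene end: `C/[CH:1]=[CH:5]/[CH:3]=[CH2:2].O=[N+]([O-])[CH:9]=[CH2:6]>>C[C@H:1]1[CH:5]=[CH:3][CH2:2][C@H:9]([N+](=O)[O-])[CH2:6]1`. As drawn, from left to right, this step is a Diels-Alder reaction.

In the diene the carbons run C1, C5, C3, C2, with a double bond C1-C5 and a double bond C2-C3 linked through the single bond C3-C5; the methyl group on C1 is drawn trans to C3. Nitroethene has one carbon-carbon bond, the double bond C9-C6, and its nitro group carries a formal positive charge on nitrogen and a formal negative charge on one oxygen. Two bonds form, both between the two molecules. C2-C9 forms between the methylene end of the diene and the nitro-bearing carbon. C1-C6 forms between the methyl-bearing carbon and the methylene end of nitroethene. C1-C5 drops to a single bond, C2-C3 drops to a single bond, and C9-C6 drops to a single bond. C3-C5 rises to a double bond. The product is one molecule, a cyclohexene whose six ring atoms run C1, C5, C3, C2, C9, C6. C1 and C9 are stereocentres in it, drawn with defined configuration, and C6 stands between them.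

Geometries, harmonic frequencies and energies are all computed at B3LYP-D3(BJ)/def2-SVP in the gas phase; for both reaction energies the reactant side's energy is taken off the product side's: a difference between the separate, relaxed molecules of the two sides; throughout this class two molecules become one. This step's reaction energy is -48.5 kcal/mol in electronic energy and -42.6 kcal/mol with zero-point energy: a correction of +5.9 kcal/mol. Zero-point energy is what vibrations hold even at absolute zero; where two molecules join, part of their translation and rotation turns into new vibrations, which add to the product side's zero-point energy. Leaving the class aside and counting all 22,029 computed steps in which two molecules become one, none larger than 28 non-hydrogen atoms, +4.5 kcal/mol is the median correction, and from +3.4 kcal/mol to +5.6 kcal/mol lie four in five; without a class to go by, the estimate is the electronic reaction energy plus 4.5 kcal/mol, give or take 1.1 kcal/mol. That margin comes from the classes counted, most of them cycloadditions, and holds less often outside them. Narrowed to this class (4,083 counted steps) the median correction is +5.1 kcal/mol and four in five fall between +3.6 kcal/mol and +5.6 kcal/mol; the step told here stands over that range. To estimate the reaction energy with zero-point energy of a further step of this class, add 5.1 kcal/mol to its electronic reaction energy and allow 1.5 kcal/mol (how far that range reaches from its median); both margins are on the correction between the two kinds of energy, neither on the level's own error. Worked on this step, the rule by the count of molecules gives -44.0 kcal/mol; computed: -42.6 kcal/mol; 1.4 kcal/mol apart, outside the count's margin of 1.1 kcal/mol. The class's rule, worked likewise: -48.5 kcal/mol plus 5.1 kcal/mol gives -43.4 kcal/mol, 0.8 kcal/mol from the computed -42.6 kcal/mol, inside the class's margin of 1.5 kcal/mol; here the class's rule comes nearer; a step beyond the end of the class's range that lies nearer the median can still lie inside the class's margin, which is that range's longer side.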